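`COC(=O)O[C:1]1=[C:7](C)[C@H:8]2CC[C@@H:4]1[C:2]2=[O:5]>>COC(=O)O[C:1]1=[CH:4]CC[CH:8]=[C:7]1C.[C-:2]#[O+:5]`

`CC(=O)[C:1]1=[C:7](C)[C@@H:8]2CC[C@H:4]1[C:2]2=[O:5]>>CC(=O)[C:1]1=[CH:4]CC[CH:8]=[C:7]1C.[C-:2]#[O+:5]`

The pair shown is made of two reactions of a single class: from left to right as drawn, a cheletropic loss of carbon monoxide from a cyclic ketone to a diene each time.

In both reactions the left-hand side is a single bridged cyclic ketone, a six-membered ring spanned by a one-carbon bridge. That bridge is C2, double-bonded to O5 and joined to C8 and C4. C1 and C7 share a double bond, C7 carries a methyl group, C4 is bonded to C1, and C8 is bonded to C7. The right-hand side holds two molecules each time: a monocyclic diene and carbon monoxide, which consists of C2 and O5. C8-C2 and C4-C2 break, and C2 is bonded to no ring atom on the right. C8-C7 rises to a double bond, C1-C4 rises to a double bond, and C7-C1 drops to a single bond. C2-O5 is drawn as a double bond on the left and as a triple bond on the right. The one group that is changed stands on C1, on both sides of each reaction. The methoxycarbonyloxy member has it bonded to C1 through an oxygen atom, the acetyl member through its carbonyl carbon. C1 is itself an atom whose bonds change.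

Either member's reaction energy is a difference between the separate, relaxed molecules of the two sides: right-hand side less left-hand side; the reaction energies compared are electronic ones, for the gas phase; lower means further towards the negative; at 1.0 kcal/mol or less apart, two reaction energies are too close to call; structures are not part of the comparison: reactants and products are those optimised at B3LYP-D3(BJ)/def2-SVP for both levels.

At B3LYP-D3(BJ)/def2-SVP the reaction energy of the methoxycarbonyloxy member is 12.2 kcal/mol and that of the acetyl member 14.6 kcal/mol: a difference of 2.4 kcal/mol, and the methoxycarbonyloxy member lies lower.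

At ωB97M-V/def2-TZVP the methoxycarbonyloxy member shows a reaction energy of 9.5 kcal/mol, the acetyl member one of 10.4 kcal/mol: too close to call, the difference being 0.9 kcal/mol.

On paper, the acetyl member's reaction forwards and the methoxycarbonyloxy member's backwards add up to an exchange, whose energy is the acetyl member's reaction energy less the methoxycarbonyloxy member's.

The step from B3LYP-D3(BJ)/def2-SVP to ωB97M-V/def2-TZVP changes the reaction energy of the methoxycarbonyloxy member by -2.7 kcal/mol and that of the acetyl member by -4.2 kcal/mol; the difference was +2.4 kcal/mol and becomes +0.9 kcal/mol: a change of 1.5 kcal/mol.

For this class the count runs over 320 pairs, which draw on 264 reactions: one reaction energy shifts by 4.5 kcal/mol and a pair's difference by 0.5 kcal/mol (median sizes); in eight pairs out of ten the difference changes by 1.1 kcal/mol at most; a lower member can be named at B3LYP-D3(BJ)/def2-SVP in 192 pairs: at ωB97M-V/def2-TZVP the same member is lower in 148, the other in none, and the call is too close in 44; this pair is part of that count.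

If a further pair from the class is to be judged, no correction is applied: the difference at B3LYP-D3(BJ)/def2-SVP is taken over at ωB97M-V/def2-TZVP, and eight times out of ten that misses by 1.1 kcal/mol or less; the ranking is kept in 148 of 192 ranked pairs; the 0.5 kcal/mol of a difference compares with 4.5 kcal/mol for a reaction energy on its own: at least double; the accuracy of either level is not what these counts test.

In this pair the difference changes by 1.5 kcal/mol, outside the rule's 1.1 kcal/mol; and a ranking is possible at B3LYP-D3(BJ)/def2-SVP (the methoxycarbonyloxy member lower) but not at ωB97M-V/def2-TZVP.

How often such an estimate holds was counted on some computed cases of the class; for further cases it may hold less often.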